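Notes to self on what "the barrier" means for this elimination, `CS[C:6]([O:9][CH2:1][CH2:7]C)=[S:5]>>C[CH:7]=[CH2:1].CS[C:6](=[O:9])[SH:5]`.

Start with the drawing of `CS[C:6]([O:9][CH2:1][CH2:7]C)=[S:5]`. O9 links the propyl chain to C6, and C6 also carries a methylthio group and the doubly bonded S5. C1 is the methylene on O9. Its neighbour C7 bears a methyl group and H7. Counting H7, C7, C1, O9, C6, S5 gives a ring of six reacting atoms. Within it H7-S5 forms, H7-C7 breaks and C1-O9 breaks. C7-C1 rises to a double bond, O9-C6 rises to a double bond, and C6-S5 drops to a single bond. The products are `C=CC` and `CSC(=O)S`.

How high is the saddle point, and which of several numbers is meant by that? A convention is needed at this point: what follows is electronic energy at ωB97M-V/def2-TZVP on geometries from B3LYP-D3(BJ)/def2-SVP in the gas phase wherever nothing else is named, with each barrier counted from the reactant at its lowest located minimum. The calculation gives a 45.2 kcal/mol barrier.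

Zero-point energy is the vibrational energy a molecule keeps even in its lowest state. At this level going from electronic energy to electronic energy with zero-point energy lowers the barrier by 4.7 kcal/mol.

Enthalpy adds the thermal energy of translation, rotation and vibration. The calculation gives a 40.7 kcal/mol barrier in enthalpy above the reactant at its lowest located minimum at ωB97M-V/def2-TZVP//B3LYP-D3(BJ)/def2-SVP in the gas phase.

Free energy brings in the entropy term, here with every vibration treated as a harmonic oscillator. At this level going from electronic energy to free energy (harmonic, 1 atm) lowers the barrier by 5.7 kcal/mol.

Which zero is used? There is one reactant molecule, yet the path has its own end point on the reactant side. Counted from there, the calculation gives a 45.2 kcal/mol barrier in electronic energy above the minimum at the reactant end of the path at ωB97M-V/def2-TZVP//B3LYP-D3(BJ)/def2-SVP in the gas phase.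

What do other levels of theory give for the same structure? According to the calculations, on this one geometry the barrier in electronic energy above the reactant at its lowest located minimum comes to 39.6 kcal/mol at B3LYP-D3(BJ)/def2-SVP, 48.3 kcal/mol at M06-2X/def2-SVP, 44.2 kcal/mol at ωB97X-D/def2-TZVP and 45.2 kcal/mol at ωB97M-V/def2-TZVP. Against the geometry's own level, going from B3LYP-D3(BJ)/def2-SVP to M06-2X/def2-SVP//B3LYP-D3(BJ)/def2-SVP raises the barrier by 8.7 kcal/mol, and going from B3LYP-D3(BJ)/def2-SVP to ωB97X-D/def2-TZVP//B3LYP-D3(BJ)/def2-SVP raises the barrier by 4.6 kcal/mol.

Back to two remaining choices in the free energy. In the treatment of low modes after Grimme, the entropy of each vibration is a blend of a harmonic oscillator's and a free rotor's, and the softer the vibration, the more of the rotor goes into it; zero-point energy and enthalpy stay harmonic. The standard state is the pressure or concentration to which the free energy refers. With both choices made, this level gives a 40.1 kcal/mol barrier in free energy (low modes after Grimme, 1 M) above the reactant at its lowest located minimum at ωB97M-V/def2-TZVP//B3LYP-D3(BJ)/def2-SVP in the gas phase.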